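Let us begin with what we can read off the drawing. Our diene is `[CH2:9]=[CH:6][C:2](=[CH2:1])CC`, and its ethyl group sits on C2, next to C1. Its partner is `C=C[N+](=O)[O-]` in the nitro member and `C=CC(=O)OC` in the methoxycarbonyl member. We write the nitro reaction out with labels: `CC[C:2]([CH:6]=[CH2:9])=[CH2:1].O=[N+]([O-])[CH:5]=[CH2:3]>>CC[C:2]1=[CH:6][CH2:9][CH2:3][C@@H:5]([N+](=O)[O-])[CH2:1]1`. The varied group stands on C5, an atom that takes on a new bond. That new bond is C1-C5, and the other new bond is C9-C3, closing a six-membered ring. In the same step C6-C2 rises to a double bond, while C9-C6, C2-C1 and C3-C5 each drop to a single bond. The two reactions differ in the group on C5 and in nothing else.

What should that one group do? The forecaster reasoned that the nitro group would be a much stronger electron acceptor than the ester group. It expected the nitro group to pull the empty orbital of the alkene much lower in energy, and it expected the diene to interact with that orbital much more strongly. The ester should be a moderate acceptor by comparison. The forecaster thought the ethyl group would affect both members equally. The forecaster concluded that the nitro member would have the lower barrier, and it guessed a definite size for the gap.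

What follows is electronic energy at ωB97M-V/def2-TZVP on geometries from B3LYP-D3(BJ)/def2-SVP in the gas phase wherever nothing else is named, with each barrier counted from the separated molecules. Each member's transition state is the exo one; the endo paths are not compared here. The blind forecast that the nitro member would have the lower barrier holds: the barrier in electronic energy above the separated molecules at ωB97M-V/def2-TZVP//B3LYP-D3(BJ)/def2-SVP in the gas phase for the methoxycarbonyl member, 17.5 kcal/mol, is higher than that for the nitro member, 15.8 kcal/mol. On the size of the gap, the blind forecast of 4.0 kcal/mol for the gap by which the nitro member would lie below the other, both barriers taken in electronic energy above the separated molecules at ωB97M-V/def2-TZVP//B3LYP-D3(BJ)/def2-SVP in the gas phase, came out 2.3 kcal/mol too large. In the calculation, the barrier in electronic energy above the separated molecules at ωB97M-V/def2-TZVP//B3LYP-D3(BJ)/def2-SVP in the gas phase of the nitro member lies 1.7 kcal/mol below that of the methoxycarbonyl member.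

Now we stand at the two transition states and ask about bonds and charges. Charges are IAO charges and bond orders are Wiberg bond orders in the IAO basis, at B3LYP-D3(BJ)/def2-SVP. We go straight to C5, the atom that carries the group. The charge on C5 at the transition state of the nitro member, -0.12 e, is more positive than that at the transition state of the methoxycarbonyl member, -0.20 e.

Next we ask how far C1-C5 and C9-C3 have come, and what C1, C3 and C9 carry. The two members are about the same in the mean share of their change in bond order that the two forming bonds have made, the charge on C9, the charge on C1, the charge on C3 and the synchronicity, all at the transition state. And where on the path do these saddle points stand? The transition state is early in both members.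

Where does the step end? Each member arrives at its own six-membered ring, with the group still on C5. The reaction energy in electronic energy between the separate, relaxed molecules of the two sides at ωB97M-V/def2-TZVP//B3LYP-D3(BJ)/def2-SVP in the gas phase for the methoxycarbonyl member, -47.4 kcal/mol, is higher than that for the nitro member, -52.0 kcal/mol.

One more pair of numbers belongs on the board. The barrier in electronic energy above the separated molecules at B3LYP-D3(BJ)/def2-SVP in the gas phase for the methoxycarbonyl member, 10.4 kcal/mol, is higher than that for the nitro member, 8.4 kcal/mol.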